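`[CH:9]#[N+:7][O-:6].CC(C)(C)[C:8](c1ncco1)=[S:4]`

The bonds change in a ring of five atoms, C9, N7, O6, C8 and S4, which the two partners of this reaction close between them: `[CH:9]#[N+:7][O-:6].CC(C)(C)[C:8](c1ncco1)=[S:4]>>CC(C)(C)[C@:8]1(c2ncco2)[O:6][N:7]=[CH:9][S:4]1`. One partner is a nitrile oxide, a chain of three heavy atoms. Its carbon C9 carries a single hydrogen and a triple bond to N7; N7 bears a formal positive charge, and O6, at the end of the chain, a formal negative one. The other partner is a thioketone, whose carbon C8 has a double bond to the sulfur S4. Two groups sit on C8: a tert-butyl group, and an oxazole ring joined through the carbon that lies between its nitrogen and its oxygen. Two bonds form: C9-S4 closes at one end of the chain, and O6-C8 closes at the other. The triple bond C9-N7 drops to a double bond, and S4-C8 drops to a single bond. In the product, C8 is a stereocentre with O6 and S4 as its neighbours in the new ring, and C9 stands between S4 and N7. A card (the numbers of one class's reactions, counted together) of this reaction's class rests on 34 reactions that we have computed ourselves; each is, as drawn, a 1,3-dipolar cycloaddition of a nitrile oxide to a thiocarbonyl group; they all pair a nitrile oxide with a thioaldehyde whose thioformyl group stands on a saturated carbon or an aromatic ring, or a thioketone; in all they have 11 to 21 non-hydrogen atoms. The level is ωB97M-V/def2-TZVP//B3LYP-D3(BJ)/def2-SVP in the gas phase, the energies are electronic, and a barrier counts from the separated molecules. Half of the card's barriers lie under 3.5 kcal/mol, half over it; the middle eight tenths reach from 1.7 kcal/mol to 5.5 kcal/mol. With each member left out in turn, the median of the others misses its barrier by 1.2 kcal/mol on the mean and comes within two kcal/mol for 79% of them. For this reaction the estimate, the median of the other members, is 3.5 kcal/mol. For this reaction the calculation gives a barrier of 5.2 kcal/mol. Of the card's barriers eight in ten fill a range, and this one lies inside it. The estimate stands 1.7 kcal/mol too low, which is larger than the 1.2 kcal/mol that the card errs by on the mean. At the saddle point, in eight of ten of the card's reactions C9-S4 measures between 2.35 Å and 2.49 Å; the card's estimate is 2.43 Å, the calculated length 2.36 Å; in eight of ten of the card's reactions O6-C8 measures between 2.34 Å and 2.57 Å; the card's estimate is 2.47 Å, the calculated length 2.56 Å.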